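Look at the two starting structures: `CO[c:2]1[n:4][cH:14][nH:6][cH:13]1` and `O/[CH:8]=[C:5](\O)[C:1](=[O:12])[NH2:11]`. The first reaction starts from a ring. Five atoms make it up, three carbons and two nitrogens, and you will know it as an imidazole. C2 bears a methoxy group and sits between N4 and C13. N4 has no hydrogen, N6 has one, and C14, the carbon between the two nitrogens, has one too. C13, joined to N6 on one side and to C2 on the other, bears H13, and H13 is the atom to watch. Here is the whole change: `CO[c:2]1[n:4][cH:14][nH:6][cH:13]1>>CO[C@H:2]1[N:4]=[CH:14][NH+:6]=[C-:13]1`. What happens to H13? It leaves C13 and lands on the neighbouring carbon C2: C13-H13 breaks, C2-H13 forms. No other atom changes partners, and the ring keeps its five members. Read the product with care, though. C2 now has four single bonds, to the methoxy oxygen, to the former H13, to N4 and to C13, and it is drawn as a stereocentre. N4 and C14 share a double bond, N6 and C13 share another. N6, still with its hydrogen, is drawn with a positive formal charge, and C13, stripped of H13 and left with two neighbours, is drawn with a negative one. The molecule as a whole stays neutral. At the saddle point three of the six named atoms, C2, C13 and H13, form a ring, and a bond that changes lies outside it.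

The second reaction starts from an open chain of three carbons. C1 is the carbon of a primary amide: it is doubly bonded to O12 and singly to N11, which bears two hydrogens. C5, next along, bears a hydroxyl group and is doubly bonded to C8. C8, the chain end, bears a second hydroxyl group and one hydrogen. The whole change is `O/[CH:8]=[C:5](\O)[C:1](=[O:12])[NH2:11]>>O[CH:8]([C:5](O)=[C:1]=[O:12])[NH2:11]`. Here the traveller is the amino group. C1-N11 breaks and N11-C8 forms, and N11 takes both its hydrogens along. C5-C8 drops to a single bond, and C1-C5 rises to a double bond. C1 keeps its double bond to O12 and is now doubly bonded on both sides: a ketene stands where the amide was. C8 ends with four single bonds, to a hydroxyl oxygen, a hydrogen, N11 and C5. Four of the five named atoms, N11, C8, C5 and C1, form a ring at the saddle point; O12 stands outside it.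

Put the two drawings side by side. In each, one group moves along a carbon skeleton within a single molecule, and nothing is added or split off. In each, the carbon that receives the traveller ends with four single bonds. There the likeness stops. One molecule is a ring with two nitrogens, the other a chain with three oxygens; one product is drawn with formal charges, the other with none; one traveller goes to the adjacent atom, the other skips over a carbon. Sorted by what moves and by how many molecules stand at either end, in the first reaction a hydrogen is among the atoms whose bonds form or break, in the second reaction none is; both start from one molecule and end as one.

The level is ωB97M-V/def2-TZVP on geometries from B3LYP-D3(BJ)/def2-SVP in the gas phase throughout; each barrier is counted from the minimum at the reactant end of the path. Zero-point and thermal terms come from a frequency calculation at B3LYP-D3(BJ)/def2-SVP, at 298.15 K. From electronic energy to free energy, the first reaction's barrier in kcal/mol reads 64.1 (electronic energy), 61.3 (zero-point energy added), 61.1 (enthalpy), 61.3 (free energy, harmonic, 1 atm), 61.3 (free energy, low modes after Grimme, 1 M). From electronic energy to free energy, the second reaction's barrier in kcal/mol reads 59.9 (electronic energy), 59.2 (zero-point energy added), 58.7 (enthalpy), 59.8 (free energy, harmonic, 1 atm), 59.6 (free energy, low modes after Grimme, 1 M). From 1 atm to 1 M neither free-energy barrier moves: in each reaction one species becomes one saddle point. What is left of the last step once the standard state is set aside, 0.0 in the first reaction and -0.2 kcal/mol in the second, is the low modes' treatment after Grimme.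

With the hydrogen shift of the ring next to the amino shift of the chain, in electronic energy the first reaction's barrier is the higher by 4.2 kcal/mol, in free energy (low modes after Grimme, 1 M) by 1.7 kcal/mol: the gap has shrunk by 2.5 kcal/mol. Taking the ring and the chain in turn, zero-point energy shifts the first reaction's barrier by -2.8 and the second reaction's by -0.7 kcal/mol; 2.1 kcal/mol lies between the two steps, and the lower one is the first reaction's. Count the bonds to hydrogen off the starting drawings: three in the methoxy group and three on the ring atoms, then two on the hydroxyl groups, two on the amide nitrogen and one on the chain end. In the calculation the first reaction has six modes above 2,500 cm-1 in the reactant and five at the saddle point; the second has five and five; in both the first count equals the number of bonds to hydrogen atoms. C13-H13 breaks in the ring, and the modes above 2,500 cm-1 move the first reaction's barrier by -4.8 and the second's by -0.4 kcal/mol: the first reaction's part is the lower by 4.4 kcal/mol; all other modes together move the first's by +2.0 and the second's by -0.3 kcal/mol. Where a hydrogen travels in one reaction and an amino group in the other, the zero-point step is the lower where a hydrogen is among the atoms whose bonds form or break, as in 79 of 100 pairs of this kind. The modes above 2,500 cm-1 are the stretches of the bonds to hydrogen; in the first reaction the hydrogen whose bond breaks has no such stretch at the saddle point, and that stretch's zero-point energy comes off the barrier. For the shift of H13 from C13 to C2, placed among its own kind, -2.8 kcal/mol is the first reaction's zero-point step; the 830 reactions from one molecule, where a hydrogen goes from carbon to carbon, have a median of -3.7, with the first tenth at -5.2 and the last at -2.7 kcal/mol: it lies between the two tenths. And the walk of N11 from C1 to C8 has relatives too: among the 2,894 reactions from one molecule with no hydrogen among the atoms whose bonds form or break, whose changing bonds close a ring of four, the zero-point step has a median of -1.9 and its first and last tenth at -3.3 and -0.8 kcal/mol: the second reaction's, -0.7 kcal/mol, lies above the last.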